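The reactant `C=[C:9]1[O:1][C:5](=O)[CH:7]1C` is a four-membered lactone ring made up of O1, C5, C7 and C9. C5 carries the carbonyl oxygen, C7 carries a methyl group and a hydrogen, and C9 carries a methylene group joined to it by a double bond that lies outside the ring. O1 links C9 to C5. The products are the allene `C=[C:9]=[CH:7]C` and carbon dioxide, `O=[C:5]=[O:1]`. To reach them, the ring has to open on two sides. C7-C5 breaks and C9-O1 breaks. C7-C9 rises to a double bond, which gives the cumulated pair of double bonds. C5-O1 rises to a double bond, which gives the second carbonyl bond of carbon dioxide. No bond forms between separate fragments, and the reacting atoms form a ring of four atoms at the transition state.

From the structures alone, the forecaster reasoned that the small ring and a very stable departing carbon dioxide should make the fragmentation easier. The forecaster thought that a four-centre cleavage would still demand considerable electronic reorganisation, so it expected a barrier of intermediate height. On the sequence, the forecaster argued that C9 could spread developing positive character over the methylene unit, but as a resonance argument this is mistaken: that unit's π bond is orthogonal to the orbital being emptied at C9, leaving only hyperconjugation. It reasoned that O1 could take up negative character next to the carbonyl group, so the carbon-oxygen bond should lengthen before the carbon-carbon bond. The transition state was expected to be central. The path was expected to run in one stage, with no intermediate.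

Two conventions are needed to follow the path: unless something else is named, an energy here is an electronic energy at B3LYP-D3(BJ)/def2-SVP in the gas phase, and a barrier is counted from the minimum at the reactant end of the path, and bond orders are Wiberg bond orders in the IAO basis. The place to look near the reactant end is the pair of breaking ring bonds: at 4% of the stretch of the path in which the bonds change the electronic energy at B3LYP-D3(BJ)/def2-SVP in the gas phase is 10.9 kcal/mol above the minimum at the reactant end of the path, with C7-C5 at 1.53 Å (bond order 0.91), C9-O1 at 1.59 Å (0.86). What matters next is the top of the profile. The climb comes out as a 48.0 kcal/mol barrier in electronic energy above the minimum at the reactant end of the path at B3LYP-D3(BJ)/def2-SVP in the gas phase. A single-point energy on the same geometries yields a 51.4 kcal/mol barrier in electronic energy above the minimum at the reactant end of the path at ωB97M-V/def2-TZVP//B3LYP-D3(BJ)/def2-SVP in the gas phase. On the height of the climb, the blind forecast of 34.0 kcal/mol for the barrier in electronic energy above the minimum at the reactant end of the path at B3LYP-D3(BJ)/def2-SVP in the gas phase came out 14.0 kcal/mol too low. Where along the bond changes does this maximum lie? The transition state lies at 55% of the stretch of the path in which the bonds change. The blind forecast that the transition state would be central does not hold: judged by how far the bond changes have come, the transition state is late. The two breaking bonds can be looked at side by side at the saddle point, where C9-O1 is further along than C7-C5 at the transition state. Turning to the sequence: the blind forecast that C9-O1 would change before C7-C5 along the path holds: along the path C9-O1 changes before C7-C5. As for the form of the profile, the forecast that the path would run in one stage holds: the path has a single stage. Beyond the maximum, the quantities to watch are the separations of C7 from C5 and of C9 from O1 as allene and carbon dioxide part: at 96% of the stretch of the path in which the bonds change the electronic energy at B3LYP-D3(BJ)/def2-SVP in the gas phase is 20.6 kcal/mol above the minimum at the reactant end of the path, with C7-C5 at 2.21 Å (bond order 0.10), C9-O1 at 2.41 Å (0.02).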